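Look at the board with me: `C[C:8]1=[N+:3]([O-:5])CCC1.C/[CH:6]=[CH:1]\CC#N>>C[C@:8]12CCC[N:3]1[O:5][C@@H:6](C)[C@H:1]2CC#N`. The forecaster thought straight away that a cyano group one carbon removed from the double bond would pull only mildly and would make no strong acceptor of this alkene. The step drawn here, read from left to right, is a 1,3-dipolar cycloaddition of a nitrone to an alkene. Partner A is `C[C:8]1=[N+:3]([O-:5])CCC1`, which bears N3, O5 and C8, and partner B is `C/[CH:6]=[CH:1]\CC#N`, which bears C1 and C6.

Now read the drawing yourself, atom by atom. C8 carries a methyl group and bears no hydrogen. Partner A holds a five-membered ring. On partner B, C6 carries a methyl group, and C1 carries the chain that ends in the cyano group. Which bonds must change? Two bonds form, C8-C1 and O5-C6. C8-N3 drops to a single bond and C1-C6 drops to a single bond. In the product you can count two five-membered rings that share one bond.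

What would the forecaster make of that methyl group on C8? It reasoned that the group would encumber C8 and push C8-C1 out somewhat. Both forming bonds should stay long at the transition state, and O5-C6 should be the longer of the two. And the overall look of that point? The transition state should be central between reactants and product, judged by how far bond formation had come. And the height? The forecaster expected this alkene and this encumbered carbon to need a higher barrier than a terminal or activated alkene would.

Keep all of that in your head and open the calculation. Go to the saddle point. How long are the two forming bonds there? The optimised structure has C8-C1 at 2.19 Å at the transition state. The forecast of 2.20 Å for C8-C1 proved 0.01 Å too long, which counts as a hit. The oxygen side brings O5-C6 at 1.98 Å. The forecast of 2.30 Å for O5-C6 proved 0.32 Å too long. For scale, the finished bonds come in with C8-C1 at 1.57 Å at the product end of the path and O5-C6 at 1.45 Å.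

How far has each bond come? The charges are IAO charges and the bond orders are of Wiberg's kind, in the IAO basis, at B3LYP-D3(BJ)/def2-SVP. The bond order of C8-C1 at the transition state, 0.41, and that of O5-C6, 0.42, are about the same. Put as progress, C8-C1 has made 43% of its change in bond order at the transition state, and O5-C6 has made 45% of its change in bond order. At the transition state, O5-C6 and C8-C1 are about equally far along. On average the two forming bonds stand at 44% of their change in bond order at the transition state. The blind forecast that the transition state would be central holds: the transition state is central.

What about the course of the path? The path runs in one stage, and along the path O5-C6 and C8-C1 change together. For that pair you get a synchronicity of 0.98 at the transition state. Now take the two bonds drawn double on the left of the arrow. You read a bond order of 1.28 for C8-N3 at the transition state and a bond order of 1.41 for C1-C6.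

Which pair of orbitals stands closer? The gap from the HOMO of partner A to the LUMO of partner B at B3LYP-D3(BJ)/def2-SVP, 5.3 eV, is smaller than the gap from the HOMO of partner B to the LUMO of partner A at B3LYP-D3(BJ)/def2-SVP, 7.2 eV. As for charge, partner A has given up 0.03 e of charge at the transition state, and partner B has taken up 0.03 e of charge at the transition state.

Now you need energies. What follows is electronic energy at ωB97X-D/def2-TZVP on geometries from B3LYP-D3(BJ)/def2-SVP in the gas phase, with each barrier counted from the separated molecules, wherever nothing else is named. What does it cost to bend each partner into shape? The electronic distortion energy of partner B at B3LYP-D3(BJ)/def2-SVP in the gas phase, 15.3 kcal/mol, is smaller than that of partner A, 19.6 kcal/mol. And what comes back once they meet? The 19.6 kcal/mol of electronic energy to distort partner A, the 15.3 kcal/mol of electronic energy to distort partner B and the electronic interaction energy of -24.9 kcal/mol between them add up to the barrier of 10.0 kcal/mol in electronic energy above the separated molecules at B3LYP-D3(BJ)/def2-SVP in the gas phase. Across the whole step you have a reaction energy of -26.3 kcal/mol in electronic energy between the separate, relaxed molecules of the two sides at ωB97X-D/def2-TZVP//B3LYP-D3(BJ)/def2-SVP in the gas phase. Last comes the climb itself, where the calculation gives a 17.1 kcal/mol barrier in electronic energy above the separated molecules at ωB97X-D/def2-TZVP//B3LYP-D3(BJ)/def2-SVP in the gas phase. The blind forecast of 19.0 kcal/mol for the barrier in electronic energy above the separated molecules at ωB97X-D/def2-TZVP//B3LYP-D3(BJ)/def2-SVP in the gas phase proved 1.9 kcal/mol too high, which counts as a hit. The path computed for this step runs through the endo saddle point, though the exo one is lower in energy.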